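The diene `[CH2:9]=[CH:2]/[CH:5]=[CH:1]/OC` carries a methoxy group on C1, and its other terminus, C9, is a methylene end. The partner `O=C1[CH:8]=[CH:4]C(=O)C(Br)=C1` is a six-membered ring with two carbonyl groups and one bromine. C4 and C8 each bear one hydrogen, and each is joined to a carbonyl carbon. The bromine stands on the other ring double bond, next to the carbonyl group that flanks C4. Two bonds form, C9-C4 and C1-C8, and a new six-membered ring closes through C4 and C8. C9-C2 drops to a single bond, C5-C1 drops to a single bond, C4-C8 drops to a single bond, and C2-C5 rises to a double bond. The step drawn here, read from left to right, is a Diels-Alder reaction.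

The saddle point and the minima on both sides were optimised at B3LYP-D3(BJ)/def2-SVP, and every other level named here is a single point on those geometries. At the saddle point the reacting atoms form a ring of six atoms, and the shape is exo. How high does this saddle point lie? How far does that number differ from level to level? Energies are given in electronic energy at B3LYP-D3(BJ)/def2-SVP in the gas phase, unless something else is named, and a barrier is counted from the separated molecules.

Two of the other levels share the basis set of the geometry's level and change the method. Taking the method in turn, going from B3LYP-D3(BJ)/def2-SVP to B3LYP/def2-SVP//B3LYP-D3(BJ)/def2-SVP, in electronic energy in the gas phase, raises the barrier, counted from the separated molecules, by 12.0 kcal/mol. With a second functional, going from B3LYP-D3(BJ)/def2-SVP to PBE0-D3(BJ)/def2-SVP//B3LYP-D3(BJ)/def2-SVP, in electronic energy in the gas phase, lowers the barrier, counted from the separated molecules, by 2.3 kcal/mol. The remaining two levels keep the functional and the dispersion term of the geometry's level and change the basis set. For one of these, going from B3LYP-D3(BJ)/def2-SVP to B3LYP-D3(BJ)/6-31G(d)//B3LYP-D3(BJ)/def2-SVP, in electronic energy in the gas phase, moves the barrier, counted from the separated molecules, by 0.6 kcal/mol, which counts as about the same. For the other, going from B3LYP-D3(BJ)/def2-SVP to B3LYP-D3(BJ)/def2-TZVP//B3LYP-D3(BJ)/def2-SVP, in electronic energy in the gas phase, raises the barrier, counted from the separated molecules, by 4.0 kcal/mol.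

What are the barriers themselves? The starting point is a 7.3 kcal/mol barrier in electronic energy above the separated molecules at B3LYP-D3(BJ)/def2-SVP in the gas phase. In the order of the shifts, the calculation then gives a 19.3 kcal/mol barrier in electronic energy above the separated molecules at B3LYP/def2-SVP//B3LYP-D3(BJ)/def2-SVP in the gas phase. Next stands a 5.0 kcal/mol barrier in electronic energy above the separated molecules at PBE0-D3(BJ)/def2-SVP//B3LYP-D3(BJ)/def2-SVP in the gas phase. The two changes of basis set bring, in turn, a 6.7 kcal/mol barrier in electronic energy above the separated molecules at B3LYP-D3(BJ)/6-31G(d)//B3LYP-D3(BJ)/def2-SVP in the gas phase. The row closes with an 11.3 kcal/mol barrier in electronic energy above the separated molecules at B3LYP-D3(BJ)/def2-TZVP//B3LYP-D3(BJ)/def2-SVP in the gas phase.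

The same structures also carry the energy of the whole step, from the two reactants to `CO[C@H]1C=CC[C@@H]2C(=O)C(Br)=CC(=O)[C@H]12`. What does each level give for it? The step starts from a reaction energy in electronic energy between the separate, relaxed molecules of the two sides at B3LYP-D3(BJ)/def2-SVP in the gas phase that comes to -36.9 kcal/mol. In the same order of levels comes a reaction energy in electronic energy between the separate, relaxed molecules of the two sides at B3LYP/def2-SVP//B3LYP-D3(BJ)/def2-SVP in the gas phase that comes to -26.7 kcal/mol. Then stands a reaction energy in electronic energy between the separate, relaxed molecules of the two sides at PBE0-D3(BJ)/def2-SVP//B3LYP-D3(BJ)/def2-SVP in the gas phase that comes to -46.9 kcal/mol. The basis-set pair opens with a reaction energy in electronic energy between the separate, relaxed molecules of the two sides at B3LYP-D3(BJ)/6-31G(d)//B3LYP-D3(BJ)/def2-SVP in the gas phase that comes to -36.5 kcal/mol. The last entry is a reaction energy in electronic energy between the separate, relaxed molecules of the two sides at B3LYP-D3(BJ)/def2-TZVP//B3LYP-D3(BJ)/def2-SVP in the gas phase that comes to -29.3 kcal/mol. Outside that comparison, ωB97M-V/def2-TZVP, which benchmarks usually find more accurate, gives this step a barrier of 14.5 kcal/mol and a reaction energy of -40.1 kcal/mol on the same geometries.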